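I start with what the two paths share. Both begin at one molecule, `CC(C)O[CH2:9][C:8][Cl:5]`. I read it atom by atom. An isopropoxy group is joined through its oxygen to C9. C9 also carries two hydrogens, and one of them is H9. C8 is joined to C9 and to Cl5, and to nothing else. That makes C8 a carbene centre, a carbon with two bonds as drawn.

What has to happen? H9 moves from C9 to its neighbour C8. One path is written `CC(C)O[CH2:9][C:8][Cl:5]>>CC(C)O/[CH:9]=[CH:8]\[Cl:5]`. The other is written `CC(C)O[CH2:9][C:8][Cl:5]>>CC(C)O/[CH:9]=[CH:8]/[Cl:5]`. I go through the changes in order. H9-C8 forms. H9-C9 breaks. C9-C8 rises to a double bond. That is one bond formed and one bond broken, and those changes stand on both paths.

Now I count the bonds at C8 in a product. There is a double bond to C9, one bond to Cl5 and one to H9. Its four valences are filled. C9 keeps its oxygen, keeps one hydrogen and holds the double bond. The isopropoxy group stays as it was throughout.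

Where, then, is the fork? It lies in the name of the double bond and in nothing about which atoms are joined. One product is the Z-alkene, `CC(C)O/C=C\Cl`. The other is the E-alkene, `CC(C)O/C=C/Cl`. I call the two routes the Z-alkene path and the E-alkene path.

That leaves three open questions. How has the hydrogen shift come along at each transition state? How high is each barrier? Where do the two transition states differ?

I take the Z-alkene path now. To speak of progress and charge I need the terms: the charges are IAO charges and the bond orders are of Wiberg's kind, in the IAO basis, at B3LYP-D3(BJ)/def2-SVP. H9 is the atom in motion. Has it gone further in leaving C9 or in reaching C8? At the Z-alkene transition state, H9-C9 and H9-C8 are about equally far along. I look next at the carbon that gives up H9. The optimised structure has C9 with a charge of 0.01 e at the Z-alkene transition state.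

I turn to the E-alkene path and ask the same thing. At the E-alkene transition state, H9-C9 and H9-C8 are about equally far along. The carbon that gives up H9 is again my next stop, and the optimised structure has C9 with a charge of 0.03 e at the E-alkene transition state.

Now for the heights, with both paths counted from the one reactant. I fix the terms for energy here: unless something else is named, an energy here is an electronic energy at ωB97M-V/def2-TZVP on geometries from B3LYP-D3(BJ)/def2-SVP in the gas phase, and a barrier is counted from the reactant at its lowest located minimum. How high are the two barriers? From the E-alkene path to the Z-alkene path the barrier in electronic energy above the reactant at its lowest located minimum at ωB97M-V/def2-TZVP//B3LYP-D3(BJ)/def2-SVP in the gas phase goes down by 1.2 kcal/mol, from 5.0 kcal/mol to 3.8 kcal/mol. I can state the verdict now: the Z-alkene path is favoured over the E-alkene path, of the paths computed.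

What lies behind that gap? I go one question at a time. Where on the path do the two saddle points stand? The transition state is early in both paths. Does the hydrogen transfer itself tell them apart? The two paths are about the same in the mean share of their change in bond order that the two forming and breaking bonds have made, the charge on H9 and the synchronicity, all at the transition state.

I leave that there and look at the receiving carbon. The charge on C8 at the E-alkene transition state, -0.29 e, is more negative than that at the Z-alkene transition state, -0.26 e.

What about the two ends of the reaction? The reaction energy in electronic energy between the separate, relaxed molecules of the two sides at ωB97M-V/def2-TZVP//B3LYP-D3(BJ)/def2-SVP in the gas phase on the E-alkene path, -59.9 kcal/mol, and that on the Z-alkene path, -60.6 kcal/mol, are about the same.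

One reading remains for me to check, the barriers on the level of the geometries. The barrier in electronic energy above the reactant at its lowest located minimum at B3LYP-D3(BJ)/def2-SVP in the gas phase on the Z-alkene path, 4.5 kcal/mol, is lower than that on the E-alkene path, 5.7 kcal/mol.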